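`CC/[CH:5]=[S+:3]/[O-:7].FC(F)(F)[C:6]#[CH:1]`

Take nothing here on trust except the drawing. C5 carries an ethyl group and one hydrogen, and it is joined by a double bond to S3. S3 bears the formal positive charge and is joined to O7, which bears the formal negative charge. Neither S3 nor O7 carries any further group. On the other partner, C6 carries the trifluoromethyl group and C1 carries one hydrogen, and these two carbons share a triple bond. So the three-atom chain has C5 at one end and O7 at the other, and the alkyne offers C6 and C1.

The reaction as drawn is `CC/[CH:5]=[S+:3]/[O-:7].FC(F)(F)[C:6]#[CH:1]>>CC[C@@H:5]1[S:3][O:7][CH:1]=[C:6]1C(F)(F)F`.

As drawn, from left to right, this step is a 1,3-dipolar cycloaddition of a sulfine (a thiocarbonyl oxide) to an alkyne.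

Now read the drawing atom by atom. The product as drawn holds a five-membered ring. It runs through C5, S3, O7, C1 and C6. Two bonds form, C5-C6 and O7-C1. The ethyl group stays on C5, the trifluoromethyl group stays on C6, and C1 keeps its hydrogen, so the two groups end up on neighbouring ring atoms. O7 ends up between S3 and C1, and S3 between O7 and C5. C5-S3 drops to a single bond. C6-C1, triple on the left, stands as a double bond on the right. The formal charges on S3 and O7 are gone in the product as drawn, and C5 is a stereocentre there.

All of that is bookkeeping from the drawing. Heights and distances belong to the calculation, and its terms come next. Unless something else is named, an energy here is an electronic energy at B3LYP-D3(BJ)/def2-SVP in the gas phase, and a barrier is counted from the complex of the two partners. In the same way, bond orders are Wiberg bond orders in the IAO basis.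

A sceptic checks distances. How far apart stand C5 and C6, and O7 and C1, on the climb? 24% into the stretch of the path in which the bonds change, the electronic energy at B3LYP-D3(BJ)/def2-SVP in the gas phase stands at 12.3 kcal/mol above the complex of the two partners; C5-C6 is 2.49 Å long (bond order 0.15), O7-C1 is 2.20 Å long (0.19).

Where does the transition state lie? The transition state lies at 39% of the stretch of the path in which the bonds change. Judged by how far the bond changes have come, the transition state is early. The path has a single stage.

How high is that saddle point? The calculation gives a barrier of 14.5 kcal/mol in electronic energy above the complex of the two partners at B3LYP-D3(BJ)/def2-SVP in the gas phase. Beside it stands a barrier of 21.8 kcal/mol in electronic energy above the complex of the two partners at ωB97M-V/def2-TZVP//B3LYP-D3(BJ)/def2-SVP in the gas phase.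

Past the saddle point, what lengths and bond orders do C5-C6 and O7-C1 reach? 97% into the stretch of the path in which the bonds change, the electronic energy at B3LYP-D3(BJ)/def2-SVP in the gas phase stands at 41.0 kcal/mol below the complex of the two partners; C5-C6 is 1.68 Å long (bond order 0.93), O7-C1 is 1.38 Å long (1.07).

Beware: the point at 97% of that stretch is not the path's end: its energy stands 24.2 kcal/mol above the minimum at the product end of the path. The step has a -65.2 kcal/mol reaction energy in electronic energy between the minima at the two ends of the path at B3LYP-D3(BJ)/def2-SVP in the gas phase. Oxidised sulfur needs a larger basis than def2-SVP. B3LYP-D3(BJ)/def2-SVP puts this step's reaction energy too low: on the same geometries ωB97M-V/def2-TZVP gives -54.7 kcal/mol.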